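At the reactant end of the path stand two molecules, `N#Cc1cccc([N:2]=[N+:3]=[N-:6])c1` and `[CH2:7]=[C:9](C)CC#N`. In the azide, N2 is the atom bonded to a benzene ring, on which a cyano group stands meta to the azide chain. N3 is the middle atom of that chain and N6 its terminal atom; as drawn, N3 carries a formal positive charge and N6 a formal negative one. In the alkene, a carbon-carbon double bond joins the methylene end C7 to C9, and C9 also carries a methyl group and a cyanomethyl group. The step as drawn runs from these two molecules to one ring compound: `N#Cc1cccc([N:2]=[N+:3]=[N-:6])c1.C[C:9](CC#N)=[CH2:7]>>C[C@:9]1(CC#N)[N:2](c2cccc(C#N)c2)[N:3]=[N:6][CH2:7]1`. As drawn, from left to right, this step is a 1,3-dipolar cycloaddition of an azide to an alkene.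

Setting the two sides of the drawing against each other, two bonds form, N2-C9 and N6-C7. The nitrogen bearing the benzene ring goes to the carbon bearing the two substituents, and the terminal nitrogen goes to the methylene end. C9-C7 drops to a single bond, and N2-N3 drops to a single bond as well. The drawn product has a five-membered ring. Its members are N2, N3, N6, C7 and C9. Both cyano groups and the methyl group stand outside these changes as drawn.

In what follows, energies are given in electronic energy at B3LYP-D3(BJ)/def2-SVP in the gas phase and a barrier is counted from the complex of the two partners, unless something else is named, and the charges are IAO charges and the bond orders are of Wiberg's kind, in the IAO basis. Where on the path does the transition state lie? The transition state comes at 43% of the stretch of the path in which the bonds change. The atoms to inspect at that point are N2 with C9 and N6 with C7. Once 43% of the stretch of the path in which the bonds change lies behind, the electronic energy at B3LYP-D3(BJ)/def2-SVP in the gas phase has come to 21.3 kcal/mol above the complex of the two partners; N2-C9 measures 2.22 Å (bond order 0.29), N6-C7 measures 2.05 Å (0.42). How high is that climb? The calculation gives a barrier of 21.3 kcal/mol above the complex of the two partners, in electronic energy at B3LYP-D3(BJ)/def2-SVP in the gas phase. Beside it, the computed alternative is a barrier of 26.3 kcal/mol above the complex of the two partners, in electronic energy at ωB97M-V/def2-TZVP//B3LYP-D3(BJ)/def2-SVP in the gas phase. Is this transition state early or late? Early or late is judged here by the bond orders: on average the two forming bonds have come 36% of their way at the transition state (early under 40%, late over 60%), which makes it early; the place on the way, in per cent of the stretch, is a second measure. The path has a single stage.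

The next place to look is again at N2 with C9 and at N6 with C7. Once 75% of the stretch of the path in which the bonds change lies behind, the electronic energy at B3LYP-D3(BJ)/def2-SVP in the gas phase has come to 8.4 kcal/mol above the complex of the two partners; N2-C9 measures 1.93 Å (bond order 0.63), N6-C7 measures 1.65 Å (0.86). The point at 75% of that stretch is not the path's end: its energy stands 24.5 kcal/mol above the minimum at the product end of the path. For the whole step, the calculation finds a -16.1 kcal/mol reaction energy between the minima at the two ends of the path, in electronic energy at B3LYP-D3(BJ)/def2-SVP in the gas phase.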